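Here is today's step, and I want you to read it from the structures alone: `C[C:2](C)=[S+:5][O-:6].CN(C)C(=O)C[C:8]#[CH:7]>>CN(C)C(=O)C[C:8]1=[CH:7][O:6][S:5][C:2]1(C)C`. Put yourself in the forecaster's seat and look at the left-hand side. What would you notice? The forecaster pictured the carbon, sulfur and oxygen of that first molecule as one three-atom unit that would add across the alkyne.

As drawn, from left to right, this step is a 1,3-dipolar cycloaddition of a sulfine (a thiocarbonyl oxide) to an alkyne. Partner A is `C[C:2](C)=[S+:5][O-:6]`, which bears C2, S5 and O6, and partner B is `[CH:7]#[C:8]CC(=O)N(C)C`, which bears C7 and C8.

Read the drawing with me. Two bonds form, C2-C8 and O6-C7, and they close a five-membered ring of C2, S5, O6, C7 and C8. C2 carries two methyl groups. C8 carries the side chain, a methylene joined to the dimethylamide group, and C7 carries only hydrogen. The product draws C8-C7 as a double bond, and C2-S5 drops from a double to a single bond.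

So how long would each new bond be at the saddle point? The forecaster reasoned that the oxygen could approach the terminal carbon C7 closely. The forecaster expected C2 and C8 to stay farther apart because it saw them as the more substituted pair.

How high should the climb be? The forecaster judged the sulfine a weak reactant and the unactivated alkyne a poor one. It argued that bending the linear alkyne toward the ring should cost energy. The forecaster expected both points to push the barrier up.

And where on the path should the saddle point sit? The forecaster reasoned that the step should be strongly exothermic because two pi bonds would become two sigma bonds and a ring would form. It concluded that the transition state should lie midway between the two ends.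

Now open the calculation. The saddle point carries a single imaginary frequency of 476i cm-1, and the path has a single stage. For the carbon-carbon bond, the optimised structure has C2-C8 measuring 2.35 Å at the transition state. The forecast of 2.32 Å for C2-C8 is 0.03 Å shorter than the calculated value and counts as a hit. For the bond to oxygen, the same geometry shows O6-C7 measuring 2.00 Å. The forecast of 2.18 Å for O6-C7 is 0.18 Å longer than the calculated value. Where do these two bonds finish? You find C2-C8 measuring 1.53 Å at the product end of the path and O6-C7 measuring 1.35 Å.

Before we ask how far they have come, a word on terms: the charges are IAO charges and the bond orders are of Wiberg's kind, in the IAO basis, at B3LYP-D3(BJ)/def2-SVP. Has charge passed between the partners? The structure carries a net charge of 0.01 e on partner A at the transition state and a net charge of -0.01 e on partner B at the transition state. For the oxygen you have O6 with a charge of -0.81 e at the reactant end of the path, then O6 with a charge of -0.68 e at the transition state. For the alkyne carbon that meets it you have C7 with a charge of -0.21 e at the reactant end of the path, then C7 with a charge of -0.13 e at the transition state.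

Next, the bonds themselves. Among those already present in the partners, the calculation shows a C2-S5 bond order of 1.31, a C8-C7 bond order of 2.45 and an S5-O6 bond order of 1.11. The new bonds come with a C2-C8 bond order of 0.30 and an O6-C7 bond order of 0.37. C2-C8 stands at 31% of its change in bond order, and O6-C7 stands at 34% of its change in bond order. The two forming bonds have made 32% of their change in bond order on average. The blind forecast that the transition state would be central does not hold: the saddle point is early.

So what does this geometry cost? What follows is electronic energy at ωB97M-V/def2-TZVP on geometries from B3LYP-D3(BJ)/def2-SVP in the gas phase wherever nothing else is named, with each barrier counted from the complex of the two partners. Over the whole step you get a -39.5 kcal/mol reaction energy in electronic energy between the minima at the two ends of the path at ωB97M-V/def2-TZVP//B3LYP-D3(BJ)/def2-SVP in the gas phase. Now take the saddle point apart into its two partners and the contact between them. The 15.1 kcal/mol of electronic energy to distort partner A, the 13.2 kcal/mol of electronic energy to distort partner B and the electronic interaction energy of -15.3 kcal/mol between them add up to the barrier of 13.0 kcal/mol in electronic energy above the separated molecules at B3LYP-D3(BJ)/def2-SVP in the gas phase. The electronic distortion energy of partner A at B3LYP-D3(BJ)/def2-SVP in the gas phase, 15.1 kcal/mol, is larger than that of partner B, 13.2 kcal/mol.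

That leaves the climb itself, and here the calculation arrives at a 33.2 kcal/mol barrier in electronic energy above the complex of the two partners at ωB97M-V/def2-TZVP//B3LYP-D3(BJ)/def2-SVP in the gas phase. The blind forecast of 22.0 kcal/mol for the barrier in electronic energy above the complex of the two partners at ωB97M-V/def2-TZVP//B3LYP-D3(BJ)/def2-SVP in the gas phase lies 11.2 kcal/mol under the calculated value.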